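Two reactions to keep straight: `c1coc([C:1]2=[CH:8][CH2:7][C:2](=[O:3])[CH2:5]2)c1>>[O+:3]#[C-:2].c1coc([C:1]([CH:8]=[CH2:7])=[CH2:5])c1` and `Cl[C:1]1=[CH:8][CH2:7][C:2](=[O:3])[CH2:5]1>>[O+:3]#[C-:2].Cl[C:1]([CH:8]=[CH2:7])=[CH2:5]`. The pair shown is made of two reactions of a single class: from left to right as drawn, a cheletropic loss of carbon monoxide from a cyclic ketone to a diene each time.

One group is all that differs: a 2-furyl group on C1 in the 2-furyl member, a chlorine atom on C1 in the chloro member. On the left-hand side of each reaction stands a single molecule, a cyclic ketone with a five-membered ring. In that ring C2 carries the carbonyl oxygen O3, and C8-C1 is the double bond. The right-hand side has two molecules: carbon monoxide, made of C2 and O3, and an open-chain diene with the carbon skeleton C5, C1, C8, C7. Between the two sides, C7-C2 and C5-C2 break, and that takes C2 out of the ring. C7-C8 rises to a double bond, C1-C5 rises to a double bond, and C8-C1 drops to a single bond. C2-O3, double on the left, is drawn as a triple bond on the right, with a formal minus on C2 and a formal plus on O3. The changed group sits on C1 on both sides, so it stands on an atom whose bonds change. On the left, C1 is also next to C5, an end of C5-C2. On the right, C1 is an inner carbon of the diene.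

Two reaction energies within 1.0 kcal/mol of each other are too close to call; otherwise the more negative one is named as the lower; the same structures, those optimised in the gas phase, are used in both media; both reaction energies are defined alike: the difference between the separate, relaxed molecules of the two sides, with the left-hand side subtracted; only the medium changes; the reaction energies stay electronic and at B3LYP-D3(BJ)/def2-SVP. In the gas phase the reaction energy of the 2-furyl member is 33.4 kcal/mol and that of the chloro member 28.3 kcal/mol; the two differ by 5.1 kcal/mol, with the chloro member the lower. The reaction energies in a conductor-like polarizable continuum model of acetonitrile are 35.7 kcal/mol (the 2-furyl member) and 30.3 kcal/mol (the chloro member): a difference of 5.4 kcal/mol, and the chloro member lies lower. Run the chloro member's reaction forwards and the 2-furyl member's backwards, on paper: the energy of that exchange is the chloro member's reaction energy less the 2-furyl member's. Between the gas phase and the conductor-like model of acetonitrile the shifts in reaction energy are +2.3 kcal/mol for the 2-furyl member, +2.0 kcal/mol for the chloro member; the difference between the two changes by 0.3 kcal/mol, from -5.1 kcal/mol to -5.4 kcal/mol. Within the class (320 counted pairs from 264 reactions), 0.4 kcal/mol is the median size of a difference's change, 2.3 kcal/mol that of a reaction energy's shift; in eight pairs out of ten the change is 0.9 kcal/mol or less; for the 192 pairs that can be ranked in the gas phase, the ranking in the conductor-like model of acetonitrile is the same in 175, reversed in none and too close to call in 17; that count includes this pair. For a pair of the class that was not counted, no correction is applied: the difference in the gas phase is taken over in the conductor-like model of acetonitrile, and eight times out of ten that misses by 0.9 kcal/mol or less; of the 192 ranked pairs the ranking survives in 175; the 0.4 kcal/mol of a difference compares with 2.3 kcal/mol for a reaction energy on its own: at least double; whether the continuum model is right in itself, these counts do not say. This pair: a change of 0.3 kcal/mol in the difference, within the 0.9 kcal/mol that covers eight pairs in ten; the ranking is the same both times: the chloro member lies lower in the gas phase and in the conductor-like model of acetonitrile.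

How often such an estimate holds was counted on some computed cases of the class; for further cases it may hold less often.

The gas-phase reaction energies are better taken from ωB97M-V/def2-TZVP, which on the same geometries gives +28.1 kcal/mol for the 2-furyl member and +24.0 kcal/mol for the chloro member.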